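`O=[C:6]1[CH2:2]/[C:4](=C/c2ccoc2)[O:3]1`

The bonds C2-C6 and O3-C4 have to break in `O=[C:6]1[CH2:2]/[C:4](=C/c2ccoc2)[O:3]1>>O=[C:6]=[O:3].C(c1ccoc1)=[C:4]=[CH2:2]`. As drawn, from left to right, this step is a loss of carbon dioxide from a 4-alkylidene beta-lactone to an allene. The reactant `O=[C:6]1[CH2:2]/[C:4](=C/c2ccoc2)[O:3]1` is a single molecule with a four-membered ring. Its ring atoms, in order, are C6, C2, C4 and O3. C6 is the carbonyl carbon of the lactone, with a doubly bonded oxygen outside the ring, and O3 is the ring oxygen. C2 is a methylene carbon with two hydrogens. C4 carries an exocyclic double bond to a methine carbon, and that carbon bears a furan ring, attached through a ring carbon that is not bonded to the furan oxygen. The product side holds two molecules. One is `O=[C:6]=[O:3]`, in which O3 is the second oxygen on C6. In this molecule C6-O3 rises to a double bond. The other is `[CH2:2]=[C:4]=Cc1ccoc1`, in which C2 is a terminal methylene carbon and C4 is the central carbon of the allene. In this molecule C2-C4 rises to a double bond. Neither product holds a bond between two atoms that were unbonded in the reactant. Both reaction energies are differences between the separate, relaxed molecules of the two sides, product side less reactant side; energies, geometries and harmonic frequencies alike come from B3LYP-D3(BJ)/def2-SVP, gas phase; throughout this class one molecule becomes two. The electronic reaction energy of this step, 2.1 kcal/mol, becomes -1.2 kcal/mol with zero-point energy: the correction amounts to -3.3 kcal/mol. The correction is a change in zero-point energy, the energy that every vibration keeps even at absolute zero: where one molecule splits, some of its vibrations turn into translation and rotation of the two parts, which takes from the product side's zero-point energy. For the 8,144 computed steps of whatever class in which one molecule becomes two, the largest with 24 non-hydrogen atoms, around a median of -3.8 kcal/mol, four in five of the corrections lie from -5.0 kcal/mol to -2.4 kcal/mol; a step of an unknown class can go by this: take 3.8 kcal/mol off its electronic reaction energy, give or take 1.4 kcal/mol. In this class by itself 60 steps are counted: a median correction of -3.1 kcal/mol, with four in five from -3.3 kcal/mol to -2.9 kcal/mol; this step lies at the lower end of that range. Knowing the class sharpens the estimate: take 3.1 kcal/mol off the electronic reaction energy of a further step to reach the one with zero-point energy, margin 0.2 kcal/mol (how far that range reaches from its median); a margin here is on the correction alone, not on the reaction energy's own accuracy. On this step the coarser rule gives -1.7 kcal/mol against -1.2 kcal/mol computed: 0.5 kcal/mol apart, inside the coarser rule's margin of 1.4 kcal/mol. With the class known, 2.1 kcal/mol less 3.1 kcal/mol comes to -1.0 kcal/mol, which leaves 0.2 kcal/mol to the computed -1.2 kcal/mol, inside the class's margin of 0.2 kcal/mol; the nearer estimate is the class's.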